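Question: for the ring closure `C=C[N:4]=[N+:1]=[N-:2].CC[C:9]#[C:3]C(=O)OC>>C=C[n:4]1[n:1][n:2][c:9](CC)[c:3]1C(=O)OC`, how high is the barrier, and how does the number differ from one level of theory to another when all structures are kept as optimised at one level?

Answer. Two new bonds have to be made: N4-C3 forms and N2-C9 forms. N4 is the azide nitrogen that carries the vinyl group in `C=C[N:4]=[N+:1]=[N-:2]`, and N2 is the terminal nitrogen at the other end of the azide. C3 is the alkyne carbon that carries the ester group in `CC[C:9]#[C:3]C(=O)OC`, and C9 is the alkyne carbon that carries the ethyl group. N1 lies between N4 and N2, and C3 is joined to C9, so a ring closes. The product `C=Cn1nnc(CC)c1C(=O)OC` holds a five-membered ring of three nitrogens and two carbons, with the vinyl group and the ester group on neighbouring ring atoms. No bond of either molecule is broken as drawn.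

What does it cost to reach the saddle point, and what is set free on the way to the product? A convention comes before any energy: barriers are counted from the separated molecules; unless something else is named they are given in electronic energy, in the gas phase, at B3LYP-D3(BJ)/def2-SVP. At the level of the geometries the climb comes out as an 11.4 kcal/mol barrier in electronic energy above the separated molecules at B3LYP-D3(BJ)/def2-SVP in the gas phase. The ring closure itself has a -76.2 kcal/mol reaction energy in electronic energy between the separate, relaxed molecules of the two sides at B3LYP-D3(BJ)/def2-SVP in the gas phase.

What do the other levels give as single points on these same optimised structures? Take the same functional name with another basis set to begin with: the result is a 17.4 kcal/mol barrier in electronic energy above the separated molecules at B3LYP/6-31G(d)//B3LYP-D3(BJ)/def2-SVP in the gas phase. As for the shift, set against B3LYP-D3(BJ)/def2-SVP, B3LYP/6-31G(d)//B3LYP-D3(BJ)/def2-SVP raises the barrier, counted from the separated molecules, by 6.1 kcal/mol, both in electronic energy in the gas phase.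

Next, the two levels of the second functional name, one basis set after the other. With the basis set of the geometries the calculation finds an 11.5 kcal/mol barrier in electronic energy above the separated molecules at PBE0-D3(BJ)/def2-SVP//B3LYP-D3(BJ)/def2-SVP in the gas phase. Set against B3LYP-D3(BJ)/def2-SVP, PBE0-D3(BJ)/def2-SVP//B3LYP-D3(BJ)/def2-SVP moves the barrier, counted from the separated molecules, by 0.2 kcal/mol, which counts as about the same, both in electronic energy in the gas phase. With the other basis set the single points yield a 15.9 kcal/mol barrier in electronic energy above the separated molecules at PBE0-D3(BJ)/def2-TZVP//B3LYP-D3(BJ)/def2-SVP in the gas phase. Set against B3LYP-D3(BJ)/def2-SVP, PBE0-D3(BJ)/def2-TZVP//B3LYP-D3(BJ)/def2-SVP raises the barrier, counted from the separated molecules, by 4.5 kcal/mol, both in electronic energy in the gas phase.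

One level remains, and it returns a 20.9 kcal/mol barrier in electronic energy above the separated molecules at ωB97X-D/def2-TZVP//B3LYP-D3(BJ)/def2-SVP in the gas phase. Set against B3LYP-D3(BJ)/def2-SVP, ωB97X-D/def2-TZVP//B3LYP-D3(BJ)/def2-SVP raises the barrier, counted from the separated molecules, by 9.5 kcal/mol, both in electronic energy in the gas phase.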